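How high is the barrier in this molecule? We put it on the board: `CN1CCN(c2ccc(-c3cnc4[nH]cc(-c5cc[c:1]([C:9]([N:6]([CH2:3][CH2:2][O:7]C)[CH3:5])=[O:8])[cH:4]c5)c4n3)cc2)CC1`. Behind both geometries and energies stands OrbMol v2 (a neural network potential). We read the drawing from the far end. A piperazine ring with a methyl group on its outer nitrogen sits on a benzene ring, and that ring leads to a fused pyrrole and pyrazine pair, whose pyrrole nitrogen carries a hydrogen. The pyrrole half holds a second benzene ring, and this ring reaches the carbonyl carbon C9 through C1. Nitrogen N6 holds C9, the methyl carbon C5 and a methoxyethyl chain running through C3 and C2 to O7. What happens here is a turn about the bond from carbon to nitrogen in a tertiary amide. Start and end are drawn alike, but they are different rotamers.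

The board now fills with questions. Which group on N6 sits beside O8 at each end of the motion? How do C5 and C3 pass the carbonyl on the way? How far does C9-N6 stretch, does C9-O8 respond, and does N6 stay flat at the top? Do the methoxyethyl chain and the benzene ring on C1 keep still while all this goes on?

We follow the labels first. C5 and C3 trade places: C5 is on the side of O8 at the start, C3 at the end. At the start the torsion O8-C9-N6-C3 is about 150°, at the transition state 57°, at the end about 5°. The torsion O8-C9-N6-C5 reads -73° at the saddle, against about 0° at the start and about -165° at the end. At the saddle point C5 and C3 straddle the carbonyl plane and lean toward O8.

We turn from torsions to distances. At the start C9-N6 is 1.37 Å, at the saddle point 1.44 Å, at the end 1.36 Å. At the saddle point C9-O8 reads 1.21 Å; it is 1.22 Å at the start and 1.22 Å at the end. At the saddle point the total of the bond angles around N6 comes to about 340°; it is 353° at the start and 359° at the end.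

The neighbours of the amide come next. A turn about C2-C3 comes with the motion: the torsion angle O7-C2-C3-N6 goes from about 60° at the start to 93° in the transition structure and to about -170° at the end. The group joined through C9-C1 turns as well: at the transition state the tilt about C9-C1, counted from flat, comes to about 5°; it is about 50° at the start and about 45° at the end.

OrbMol v2 was built to copy ωB97M-V with def2-TZVPD. With the shapes on the board, we write down the energies. Barriers start from the first minimum, in gas-phase electronic energy. The turn takes a climb of 15.3 kcal/mol to the saddle point. A single initial conformer underlies the barrier. End minus start comes to 0.3 kcal/mol, and the two count as level. Just one of the two paths over the top was followed.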